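Which bonds have to be made and broken in `C[C:1](=O)[C@@:9]1(C)[CH:6]=[CH:4][C:7](c2ccc(C#N)cc2)=[CH:8]1>>C[C:1](=O)[C@@H:6]1[C:9](C)=[CH:8][C:7](c2ccc(C#N)cc2)=[CH:4]1`?

The step drawn here, read from left to right, is a [1,5]-sigmatropic shift of an acyl group around a cyclopentadiene ring.

Which atoms carry that change? C1-C6 is the bond that forms and C1-C9 is the bond that breaks. C1 is the carbonyl carbon of the acetyl group, and its methyl group and oxygen stay on it throughout. C9 and C6 are neighbours in the ring, so the acetyl group changes its ring carbon across one ring bond.

What does the reactant bear around its ring? Its five-membered carbon ring runs C9, C6, C4, C7, C8 and back to C9. C9 is the saturated ring carbon: it bears the acetyl group and a methyl group, besides its ring neighbours C6 and C8. C6, C4 and C8 each bear one hydrogen. C7 bears a para-cyanophenyl group. The ring double bonds are C6-C4 and C7-C8, linked by the single bond C4-C7.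

What becomes of those double bonds? C6-C4 drops to a single bond and C7-C8 drops to a single bond. C9-C8 rises to a double bond and C4-C7 rises to a double bond.

What is new in the product, `C[C:1](=O)[C@H:6]1[CH:4]=[C:7](c2ccc(C#N)cc2)[CH:8]=[C:9]1C`? The saturated ring carbon is C6, which bears the acetyl group and its one hydrogen. C9 bears the methyl group alone as its substituent. The para-cyanophenyl group stands on C7 as in the reactant, and the ring stays five-membered.

Electronic energies in the gas phase, barriers from the reactant at its lowest located minimum; both levels on geometries from B3LYP-D3(BJ)/def2-SVP. This step's barrier reads 26.9 kcal/mol at M06-2X/def2-TZVP and 28.6 kcal/mol at ωB97M-V/def2-TZVP, a move by +1.7 kcal/mol. In its class, 60 steps computed alike, the same change comes to +1.5 kcal/mol in the median and to between +1.1 kcal/mol and +1.9 kcal/mol in eight of ten: this step lies inside that span. In eight of ten or more of these steps the class's median, added to the barrier at M06-2X/def2-TZVP, gave the barrier at ωB97M-V/def2-TZVP to within 0.4 kcal/mol: on a next step of the class computed alike allow for that much. Tried on this step: 28.4 kcal/mol expected, 28.6 kcal/mol found at ωB97M-V/def2-TZVP: off by 0.2 kcal/mol, inside the allowance.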